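Start with what is drawn. The first molecule, `Br[C:9](=[CH2:7])[CH:5]=[O:4]`, is a four-atom chain: the methylene carbon C7, then C9, which carries the bromine, then the aldehyde carbon C5 and its oxygen O4. The second, `CO[C:8](OC)=[CH2:2]`, is an alkene whose carbon C8 bears two methoxy groups, while C2 is a plain methylene end. The product `CO[C:8]1(OC)[CH2:7][C:9](Br)=[CH:5][O:4][CH2:2]1` is a six-membered ring holding one oxygen. To get there, C7-C8 forms and O4-C2 forms. Inside the chain, C7-C9 drops to a single bond and C5-O4 drops to a single bond, while C9-C5 rises to a double bond. In the alkene, C8-C2 drops to a single bond.

What would one expect from these structures alone? The forecaster reasoned that the two methoxy groups push electron density toward C2, so that C2 should be the nucleophilic end of the alkene. It reasoned that the natural pairing would join C2 to C7, the opposite of the connection made here. The polar help was therefore expected to be only partly available, and the barrier was expected to sit above that of the matched pairing. On the sequence, the forecaster argued that bonding of O4 to C2 would leave positive charge on C8 beside its two oxygens, so O4-C2 should move before C7-C8. The forecaster mistakenly thought that starting with C7-C8 would put negative charge on the primary carbon C2; with the electron-rich alkene as the donor, the charge left there would be positive. The ring was expected to close in one continuous stage, with no intermediate. The saddle point was expected about midway between the two ends.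

Now to the computed path, with two conventions up front. For all that follows, energies are given in electronic energy at B3LYP-D3(BJ)/def2-SVP in the gas phase, unless something else is named, and a barrier is counted from the complex of the two partners. For the bonds, by bond order is meant the Wiberg bond order in the IAO basis.

The place to look is the top of the hill, at the two gaps that have to close. According to the calculation, at 49% of the stretch of the path in which the bonds change the electronic energy at B3LYP-D3(BJ)/def2-SVP in the gas phase is 35.0 kcal/mol above the complex of the two partners, with C7-C8 at 2.09 Å (bond order 0.43), O4-C2 at 2.00 Å (0.42). Counted as a climb, this is a 35.0 kcal/mol barrier in electronic energy above the complex of the two partners at B3LYP-D3(BJ)/def2-SVP in the gas phase. A single-point energy on the same geometries gives a 40.9 kcal/mol barrier in electronic energy above the complex of the two partners at ωB97M-V/def2-TZVP//B3LYP-D3(BJ)/def2-SVP in the gas phase. On the height, then, the blind forecast of 22.0 kcal/mol for the barrier in electronic energy above the complex of the two partners at B3LYP-D3(BJ)/def2-SVP in the gas phase was 13.0 kcal/mol too low.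

Where does the saddle point lie? The blind forecast that the transition state would be central holds: judged by how far the bond changes have come, the transition state is central.

Next comes the product end of the stretch, with the same two contacts to watch. There, at 97% of the stretch of the path in which the bonds change the electronic energy at B3LYP-D3(BJ)/def2-SVP in the gas phase is 0.8 kcal/mol above the complex of the two partners, with C7-C8 at 1.63 Å (bond order 0.90), O4-C2 at 1.58 Å (0.88).

Does one of the new bonds move before the other? The midpoints of the two are what can be stated: C7-C8 is half changed at 52% of the stretch of the path in which the bonds change, and O4-C2 is half changed at 54% of that stretch. The blind forecast that O4-C2 would change before C7-C8 along the path stays open: the calculation does not settle it.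

As for the shape of the whole path, the forecast that the path would run in one stage holds: along the path the bonds change in one stage.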